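On seeing `C/[C:9]([CH:7]=[CH2:6])=[CH:8]/[CH3:1]>>C/[C:9](=[CH:7]/[CH3:6])[CH:8]=[CH2:1]`, the forecaster thought of one cyclic transition state that would share H1 between C1 and C6. The step drawn here, read from left to right, is a [1,5]-sigmatropic hydrogen shift. The molecules on the two sides of this step are the same, though atoms have changed places: the step is degenerate.

The drawing can be read atom by atom. C1 is a methyl carbon on C8, and C8 is double-bonded to C9. C9 bears a second methyl group and the vinyl group C7-C6, so the chain from C1 to C6 runs over C8, C9 and C7. H1-C6 forms and H1-C1 breaks in the same step. C1-C8 and C9-C7 rise to double bonds, while C8-C9 and C7-C6 drop to single bonds.

The forecaster reasoned that reactant and product were one molecule with its labels exchanged. That symmetry should place the transition state centrally between them. H1 should then stand equidistant from C1 and C6, with each partial bond stretched beyond a normal carbon-hydrogen bond. The forecaster argued that the step would be slow in an open chain. The two chain ends would have to approach each other, and a strong carbon-hydrogen bond would have to be partly broken. It reasoned that cyclic delocalization would repay only part of that cost. It also reasoned that freezing the flexible chain into a cyclic shape would cost entropy. From these costs the forecaster inferred a figure for the free-energy barrier.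

The geometry comes first. The computed path runs from H1-C1 measuring 1.10 Å at the reactant end of the path to H1-C6 measuring 1.10 Å at the product end of the path. The optimised structure of the saddle region shows H1-C6 measuring 1.43 Å at the transition state, and the forecast of 1.45 Å for H1-C6 proved 0.02 Å too long, which counts as a hit. On the side of C1 it has H1-C1 measuring 1.43 Å. The forecast of 1.45 Å for H1-C1 proved 0.02 Å too long, which counts as a hit.

The height of the step is the next question. The setting, unless another is named: free energy (harmonic, 1 M), M06-2X/def2-TZVP//B3LYP-D3(BJ)/def2-SVP, the gas phase, with a barrier measured from the reactant at its lowest located minimum. The energy balance of the step is a 0.0 kcal/mol reaction energy between the reactant and the product, each at its lowest located minimum, in free energy (harmonic, 1 M) at M06-2X/def2-TZVP//B3LYP-D3(BJ)/def2-SVP in the gas phase. For the passage of H1 the calculation gives a barrier that comes to 37.6 kcal/mol above the reactant at its lowest located minimum, in free energy (harmonic, 1 M) at M06-2X/def2-TZVP//B3LYP-D3(BJ)/def2-SVP in the gas phase. The blind forecast of 36.0 kcal/mol for the barrier in free energy (harmonic, 1 M) above the reactant at its lowest located minimum at M06-2X/def2-TZVP//B3LYP-D3(BJ)/def2-SVP in the gas phase proved 1.6 kcal/mol too low, which counts as a hit.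

What remains is the electronic look of the structure at the top. By bond order is meant the Wiberg bond order in the IAO basis, by charge the IAO charge, at B3LYP-D3(BJ)/def2-SVP. The hydrogen is bound with a bond order of 0.46 for H1-C6 at the transition state and a bond order of 0.46 for H1-C1. The outer carbon-carbon bonds of the chain show a bond order of 1.39 for C1-C8 and a bond order of 1.39 for C7-C6. The inner ones show a bond order of 1.43 for C9-C7 and a bond order of 1.43 for C8-C9. The migrating atom carries a charge of 0.14 e on H1 at the reactant end of the path and a charge of 0.14 e on H1 at the transition state. C1 carries a charge of -0.39 e on C1 at the reactant end of the path and a charge of -0.35 e on C1 at the transition state, and C6 carries a charge of -0.29 e on C6 at the reactant end of the path and a charge of -0.35 e on C6 at the transition state.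

How far the two bonds to hydrogen have come can be read from their orders. H1-C6 has covered 48% of the way to its product bond order, and H1-C1 has covered 52% of the way to its product bond order. H1-C1 and H1-C6 are about equally far along at the transition state. On average the two forming and breaking bonds stand at 50% of their change in bond order at the transition state, with a synchronicity of 0.97 at the transition state. The path has a single stage. The blind forecast that the transition state would be central holds: this is a central transition state.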